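The question is how high the barrier of the step `CC(C)O[C:3]1=[C:5](Cl)[CH2:7][N:2]=[N:4][CH2:1]1>>CC(C)O[C:3]([C:5](Cl)=[CH2:7])=[CH2:1].[N:2]#[N:4]` lies and what its transition state looks like. The forecaster could see the structures, the bonds that change, the level and the medium; it could see no number of the calculation. The reactant is a six-membered ring of four carbons and two nitrogens. C3 carries the isopropoxy group, C5 carries the chlorine, and these two carbons share the ring double bond. C1 and C7 are the two methylene carbons, and each is tied to one nitrogen of the N4-N2 double bond. C1 sits beside C3, while C7 sits beside C5. Reading the two sides against each other, C1-N4 and C7-N2 break. C5-C3 drops to a single bond, C3-C1 and C7-C5 rise to double bonds, and N4-N2 rises to a triple bond.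

The step drawn here, read from left to right, is a retro-Diels-Alder loss of dinitrogen from a 3,6-dihydropyridazine to a diene.

The forecaster reasoned that the great stability of dinitrogen would give the step an enormous driving force. It argued that a fragmentation this favourable would need only partial stretching of the breaking bonds. The forecaster thought that the lone pairs of the isopropoxy group would feed the developing double bond between C3 and C1. That donation was expected to loosen C1-N4 in particular. The forecaster judged the chlorine on C5 to be a weaker donor with some inductive withdrawal. C7-N2 should therefore lag, and both bonds should stand well past a normal single bond while remaining far from broken. For the height of the climb, the forecaster assumed that rings of this kind would lose dinitrogen on mild heating. It reasoned that the donor on C3 would lower the barrier a little relative to the parent ring. The forecaster concluded that the substantial stretching would put the transition state in a central position despite the large exothermicity.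

The calculation now takes up the same questions in turn. The path runs in one stage. The level is ωB97X-D/def2-TZVP//B3LYP-D3(BJ)/def2-SVP in the gas phase and the energies are given in electronic energy, unless something else is named; a barrier is counted from the reactant at its lowest located minimum. For the whole step the calculation gives a reaction energy in electronic energy between the separate, relaxed molecules of the two sides at ωB97X-D/def2-TZVP//B3LYP-D3(BJ)/def2-SVP in the gas phase that comes to -38.0 kcal/mol. The climb comes out as a barrier of 14.1 kcal/mol in electronic energy above the reactant at its lowest located minimum at ωB97X-D/def2-TZVP//B3LYP-D3(BJ)/def2-SVP in the gas phase. The blind forecast of 28.0 kcal/mol for the barrier in electronic energy above the reactant at its lowest located minimum at ωB97X-D/def2-TZVP//B3LYP-D3(BJ)/def2-SVP in the gas phase came out 13.9 kcal/mol too high.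

The two carbon-nitrogen bonds come next, beginning on the side of the chlorine. The optimised structures have a C7-N2 distance of 1.50 Å at the reactant end of the path and a C7-N2 distance of 1.77 Å at the transition state. The forecast of 2.10 Å for C7-N2 came out 0.33 Å too long. On the side of the isopropoxy group the structures have a C1-N4 distance of 1.50 Å at the reactant end of the path and a C1-N4 distance of 1.87 Å at the transition state. The forecast of 2.30 Å for C1-N4 came out 0.43 Å too long. C7-N2 at the transition state, 1.77 Å, is shorter than C1-N4, 1.87 Å.

Distances alone leave open how far each bond has travelled, and the electronic structure speaks to that. By bond order is meant the Wiberg bond order in the IAO basis, by charge the IAO charge, at B3LYP-D3(BJ)/def2-SVP. The computed pair of ring bonds to nitrogen has C7-N2 with a bond order of 0.63 at the transition state and C1-N4 with a bond order of 0.58. C7-N2 has made 34% of its change in bond order, and C1-N4 has made 40% of its change in bond order. On average the two breaking bonds stand at 37% of their change in bond order. The carbon skeleton and the nitrogen pair have C7-C5 with a bond order of 1.25, C3-C1 with a bond order of 1.24 and N4-N2 with a bond order of 2.33. The old ring double bond appears as C5-C3 with a bond order of 1.43. Across the two ring bonds to nitrogen the calculation gives a synchronicity of 0.92 at the transition state. Where on the path does the saddle point lie? The blind forecast that the transition state would be central does not hold: the saddle point is early.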